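In `CC(C)([N+](=O)[O-])[C:2]#[CH:6].C[S:1][OH:7]>>CC(C)([N+](=O)[O-])/[CH:2]=[CH:6]/[S@@:1](C)=[O:7]`, two bonds have to be made and one broken: C2-H7 forms, C6-S1 forms and O7-H7 breaks. H7 starts on O7 and ends on C2, the carbon that carries the group with the two methyl groups and the nitro group. C6, the terminal carbon, ends bonded to S1, which keeps its methyl group and O7. S1-O7 goes from single to double, C2-C6 is drawn triple on the left and double on the right, and the product has H7 and S1 drawn on the same side of the C2-C6 double bond.

As drawn, from left to right, this step is a syn addition of a sulfenic acid to an alkyne over five centres, giving the vinyl sulfoxide.

Where do the structures of the path come from? The saddle point and the minima on both sides were optimised at B3LYP-D3(BJ)/def2-SVP in gas phase, and every other level here is a single point on those structures. Two questions are open. How high does the barrier stand at each level, and how far does each single point lie from the level of the optimisation?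

Start with the barrier at the level that found the saddle point. Energies are given in electronic energy at B3LYP-D3(BJ)/def2-SVP in the gas phase, unless something else is named, and a barrier is counted from the separated molecules. For this addition the calculation gives a barrier in electronic energy above the separated molecules at B3LYP-D3(BJ)/def2-SVP in the gas phase that comes to 5.4 kcal/mol.

What do the single points say of the same saddle point? The next one yields a barrier in electronic energy above the separated molecules at B3LYP/6-31G(d)//B3LYP-D3(BJ)/def2-SVP in the gas phase that comes to 11.9 kcal/mol. Another brings a barrier in electronic energy above the separated molecules at B3LYP-D3(BJ)/6-31G(d)//B3LYP-D3(BJ)/def2-SVP in the gas phase that comes to 6.0 kcal/mol. The last of the three shows a barrier in electronic energy above the separated molecules at M06-2X/def2-TZVP//B3LYP-D3(BJ)/def2-SVP in the gas phase that comes to 11.1 kcal/mol.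

How much energy lies between the two sides of the step? At the level of the optimisation, the step has a reaction energy in electronic energy between the separate, relaxed molecules of the two sides at B3LYP-D3(BJ)/def2-SVP in the gas phase that comes to -28.5 kcal/mol. The first single point yields a reaction energy in electronic energy between the separate, relaxed molecules of the two sides at B3LYP/6-31G(d)//B3LYP-D3(BJ)/def2-SVP in the gas phase that comes to -27.2 kcal/mol. Then comes a reaction energy in electronic energy between the separate, relaxed molecules of the two sides at B3LYP-D3(BJ)/6-31G(d)//B3LYP-D3(BJ)/def2-SVP in the gas phase that comes to -33.4 kcal/mol. The row closes with a reaction energy in electronic energy between the separate, relaxed molecules of the two sides at M06-2X/def2-TZVP//B3LYP-D3(BJ)/def2-SVP in the gas phase that comes to -31.1 kcal/mol.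

What remains is the distance of each barrier from the one at the level of the optimisation. Taking the levels in the same order, going from B3LYP-D3(BJ)/def2-SVP to B3LYP/6-31G(d)//B3LYP-D3(BJ)/def2-SVP, in electronic energy in the gas phase, raises the barrier, counted from the separated molecules, by 6.5 kcal/mol. Next in that order, going from B3LYP-D3(BJ)/def2-SVP to B3LYP-D3(BJ)/6-31G(d)//B3LYP-D3(BJ)/def2-SVP, in electronic energy in the gas phase, moves the barrier, counted from the separated molecules, by 0.6 kcal/mol, which counts as about the same. And for the last of them, going from B3LYP-D3(BJ)/def2-SVP to M06-2X/def2-TZVP//B3LYP-D3(BJ)/def2-SVP, in electronic energy in the gas phase, raises the barrier, counted from the separated molecules, by 5.7 kcal/mol.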